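What can be read off the drawing before any energy is asked for? In `CC(=O)/[CH:7]=[N+:9](/C)[O-:5]` the carbon C7 bears an acetyl group, N9 bears a methyl group and the formal positive charge, and O5 carries the formal negative charge. In `O=C(C(F)(F)F)[CH:3]=[CH2:1]` the methylene end is C1, and C3 next to it bears the trifluoromethyl ketone. C7-C3 forms and O5-C1 forms, so a five-membered ring closes, `CC(=O)[C@H]1[C@H](C(=O)C(F)(F)F)CON1C`. At the endo saddle point the reacting atoms make a ring of five.

How high should the climb be? The forecaster reasoned that the trifluoromethyl ketone would make the alkene a better acceptor and speed the attack by the oxygen end. It reasoned that the acetyl group would weaken the donor ability of the other partner and partly offset that help. For the reaction energy, the forecaster expected a strong release from trading two pi bonds for two sigma bonds in a new ring. It thought that the lost conjugation of both ketone groups would trim this release slightly.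

Before a number means anything, its convention has to be known: the level is ωB97M-V/def2-TZVP//B3LYP-D3(BJ)/def2-SVP in the gas phase and the energies are given in electronic energy, unless something else is named; a barrier is counted from the separated molecules. With that fixed, the calculation gives a barrier of 3.5 kcal/mol in electronic energy above the separated molecules at ωB97M-V/def2-TZVP//B3LYP-D3(BJ)/def2-SVP in the gas phase. On the height of the saddle point: the blind forecast of 13.0 kcal/mol for the barrier in electronic energy above the separated molecules at ωB97M-V/def2-TZVP//B3LYP-D3(BJ)/def2-SVP in the gas phase was 9.5 kcal/mol too high. The blind forecast of -27.0 kcal/mol for the reaction energy in electronic energy between the separate, relaxed molecules of the two sides at ωB97M-V/def2-TZVP//B3LYP-D3(BJ)/def2-SVP in the gas phase was 5.1 kcal/mol too high.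

Which kind of energy is meant? With vibrations counted at rest, the same saddle point has a barrier of 5.1 kcal/mol in electronic energy with zero-point energy above the separated molecules at ωB97M-V/def2-TZVP//B3LYP-D3(BJ)/def2-SVP in the gas phase. Next comes a barrier of 4.5 kcal/mol in enthalpy above the separated molecules at ωB97M-V/def2-TZVP//B3LYP-D3(BJ)/def2-SVP in the gas phase. The free energy is another matter: going from electronic energy to free energy (harmonic, 1 atm) at B3LYP-D3(BJ)/def2-SVP in the gas phase raises the barrier, counted from the separated molecules, by 15.2 kcal/mol. The result is a barrier of 18.7 kcal/mol in free energy (harmonic, 1 atm) above the separated molecules at ωB97M-V/def2-TZVP//B3LYP-D3(BJ)/def2-SVP in the gas phase. How are soft vibrations handled? In the treatment after Grimme each vibration's entropy lies between that of a harmonic oscillator and that of a free rotor, closer to the rotor the softer the vibration, while zero-point energy and enthalpy stay harmonic. Treated so, the step shows a barrier of 19.4 kcal/mol in free energy (low modes after Grimme, 1 atm) above the separated molecules at ωB97M-V/def2-TZVP//B3LYP-D3(BJ)/def2-SVP in the gas phase. Which standard state? The other choice leaves a barrier of 16.8 kcal/mol in free energy (harmonic, 1 M) above the separated molecules at ωB97M-V/def2-TZVP//B3LYP-D3(BJ)/def2-SVP in the gas phase, or a barrier of 17.5 kcal/mol in free energy (low modes after Grimme, 1 M) above the separated molecules at ωB97M-V/def2-TZVP//B3LYP-D3(BJ)/def2-SVP in the gas phase.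

What remains to be asked is the level of theory: keeping the structures of the saddle point and of the minima on both sides as B3LYP-D3(BJ)/def2-SVP gave them, the barrier in electronic energy above the separated molecules in the gas phase is -0.7 kcal/mol at B3LYP-D3(BJ)/def2-SVP, 9.2 kcal/mol at B3LYP/6-31G(d), 5.1 kcal/mol at B3LYP-D3(BJ)/def2-TZVP, -1.1 kcal/mol at M06-2X/6-31G(d) and 3.5 kcal/mol at ωB97M-V/def2-TZVP. Against the geometry's own level, in electronic energy in the gas phase, the change from B3LYP-D3(BJ)/def2-SVP to B3LYP/6-31G(d)//B3LYP-D3(BJ)/def2-SVP raises the barrier, counted from the separated molecules, by 9.8 kcal/mol. With the other basis, in electronic energy in the gas phase, the change from B3LYP-D3(BJ)/def2-SVP to B3LYP-D3(BJ)/def2-TZVP//B3LYP-D3(BJ)/def2-SVP raises the barrier, counted from the separated molecules, by 5.8 kcal/mol. Finally, in electronic energy in the gas phase, the change from B3LYP-D3(BJ)/def2-SVP to M06-2X/6-31G(d)//B3LYP-D3(BJ)/def2-SVP moves the barrier, counted from the separated molecules, by 0.4 kcal/mol, which counts as about the same.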